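`CCc1cccc([C:5]#[N+:7][S-:2])c1.[CH2:4]=[CH2:8]>>CCc1cccc([C:5]2=[N:7][S:2][CH2:8][CH2:4]2)c1`

`O=C(c1cccc([C:5]#[N+:7][S-:2])c1)C(F)(F)F.[CH2:4]=[CH2:8]>>O=C(c1cccc([C:5]2=[N:7][S:2][CH2:8][CH2:4]2)c1)C(F)(F)F`

Read from left to right, both reactions drawn here are of one class: each is a 1,3-dipolar cycloaddition of a nitrile sulfide to an alkene.

The ethyl member and the trifluoroacetyl member share the same alkene, ethene, whose two methylene carbons are C4 and C8. They also share the same reacting unit, a nitrile sulfide attached to a benzene ring through its carbon C5. In that unit C5 is triple-bonded to N7, which bears a formal positive charge, and N7 is bonded to the terminal sulfur S2, which bears a formal negative charge. Two bonds form in each reaction: C5-C4 and S2-C8. No bond breaks as drawn. C4-C8 drops to a single bond, and C5-N7 is drawn triple in the reactant and double in the product. The one change between the members is a group on the benzene ring. In the ethyl member it is an ethyl group; in the trifluoroacetyl member it is a ketone carbonyl carbon bonded to the ring and carrying a trifluoromethyl group. This group sits meta to the ring carbon that bears C5, on no reacting atom and on no atom next to one. Each product is a neutral molecule with a five-membered ring. That ring runs from C5 through N7, S2 and C8 to C4, which closes back onto C5, and the substituted benzene ring stays on C5.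

All barriers here are electronic energies in the gas phase; the two barriers have one kind of zero: the separated molecules; no lower barrier is named where the two lie within 1.0 kcal/mol; the geometries come from B3LYP-D3(BJ)/def2-SVP for both levels.

At B3LYP-D3(BJ)/def2-SVP, the ethyl member has a barrier of 4.0 kcal/mol and the trifluoroacetyl member one of 2.6 kcal/mol: the trifluoroacetyl member has the lower one, by 1.4 kcal/mol.

At ωB97M-V/def2-TZVP the barrier is 8.3 kcal/mol for the ethyl member and 6.9 kcal/mol for the trifluoroacetyl member; between the two lies a gap of 1.4 kcal/mol, the trifluoroacetyl member being the lower.

Set against B3LYP-D3(BJ)/def2-SVP, ωB97M-V/def2-TZVP moves the ethyl member's barrier by +4.3 kcal/mol and the trifluoroacetyl member's by +4.3 kcal/mol; the gap, the trifluoroacetyl member's barrier less the ethyl member's, stays at -1.4 kcal/mol: no move, to the tenth.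

For the 522 pairs counted in this class, which 364 reactions make up, 5.1 kcal/mol is the median size of a barrier's move and 0.4 kcal/mol that of a gap's; eight of ten gaps move by 0.8 kcal/mol or less; the order that is called at B3LYP-D3(BJ)/def2-SVP, in 284 pairs, stands at ωB97M-V/def2-TZVP in 243, is turned round in none and is too close to call in 41; this pair is among those counted.

With a further pair of the class in view, the gap at B3LYP-D3(BJ)/def2-SVP stands for the gap at ωB97M-V/def2-TZVP, give or take 0.8 kcal/mol in eight cases of ten; a barrier by itself moves by 5.1 kcal/mol in the median, at least twice as far as a gap (0.4 kcal/mol); how true either level is lies outside these numbers.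

Worked on this pair: a move of 0.0 kcal/mol, within the 0.8 kcal/mol that eight of ten keep; the pair's order holds: the trifluoroacetyl member has the lower barrier at B3LYP-D3(BJ)/def2-SVP and at ωB97M-V/def2-TZVP.

How often such an estimate holds was counted on some computed cases of the class; for further cases it may hold less often.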